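`CC(C)/[CH:6]=[S+:7]/[O-:9].C[C:8]#[C:5]Br>>CC(C)[C@@H:6]1[S:7][O:9][C:5](Br)=[C:8]1C`

`Brc1ccc(/[CH:6]=[S+:7]/[O-:9])cc1.C[C:8]#[C:5]Br>>C[C:8]1=[C:5](Br)[O:9][S:7][C@@H:6]1c1ccc(Br)cc1`

The two reactions drawn here belong to one class: read from left to right, each is a 1,3-dipolar cycloaddition of a sulfine (a thiocarbonyl oxide) to an alkyne.

One swap between the two: C6 carries an isopropyl group in the isopropyl member and a 4-bromophenyl group in the 4-bromophenyl member. That group sits directly on a reacting atom: C6 is one end of the new C6-C8 bond. Now the molecules, same in both except for that group. The sulfine is a three-atom chain: C6 carries one hydrogen and is double-bonded to S7, and S7 is drawn positive and bonded to O9, which is drawn negative. The alkyne partner is identical in both members: C8 carries a methyl group, C5 carries a bromine, and a triple bond joins the two. Two bonds form, C6-C8 and O9-C5, and no bond breaks as drawn. C6-S7 drops to a single bond, and C8-C5 drops to a double bond. Each product is a neutral five-membered ring running C6, S7, O9, C5, C8, with the bromine still on C5, the methyl group still on C8, and C6 now a stereocentre bearing the varied group.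

The geometries come from B3LYP-D3(BJ)/def2-SVP for both levels; two barriers that lie 1.0 kcal/mol or less apart count as too close to call; the numbers compared are electronic energies in the gas phase; the two barriers have the same kind of zero: the separated molecules.

At B3LYP-D3(BJ)/def2-SVP the calculation gives 14.0 kcal/mol for the isopropyl member and 11.6 kcal/mol for the 4-bromophenyl member, a gap of 2.4 kcal/mol with the 4-bromophenyl member as the lower.

The barriers at B3LYP-D3(BJ)/def2-TZVP are 21.4 kcal/mol for the isopropyl member and 18.4 kcal/mol for the 4-bromophenyl member; the gap is 3.0 kcal/mol, and the lower barrier is the 4-bromophenyl member's.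

With the change of level the isopropyl member's barrier moves by +7.4 kcal/mol and the 4-bromophenyl member's by +6.8 kcal/mol; the 4-bromophenyl member's barrier less the isopropyl member's makes a gap of -2.4 kcal/mol before the change and of -3.0 kcal/mol after, a move of 0.6 kcal/mol.

For the 562 pairs counted in this class, which 457 reactions make up, 8.1 kcal/mol is the median size of a barrier's move and 0.6 kcal/mol that of a gap's; eight of ten gaps move by 1.0 kcal/mol or less; the order that is called at B3LYP-D3(BJ)/def2-SVP, in 276 pairs, stands at B3LYP-D3(BJ)/def2-TZVP in 217, is turned round in none and is too close to call in 59; this pair is among those counted.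

If a further pair of this class is in question, carry the gap over from B3LYP-D3(BJ)/def2-SVP to B3LYP-D3(BJ)/def2-TZVP unchanged and allow 1.0 kcal/mol, which covers eight cases of ten; a barrier by itself moves by 8.1 kcal/mol in the median, at least twice as far as a gap (0.6 kcal/mol); these numbers are on the change of level alone, not on how true either level is.

The gap of this pair moves by 0.6 kcal/mol, which lies within the 1.0 kcal/mol that covers eight cases of ten; the 4-bromophenyl member has the lower barrier at B3LYP-D3(BJ)/def2-SVP and at B3LYP-D3(BJ)/def2-TZVP alike: the order holds.

How often such an estimate holds was counted on some computed cases of the class; for further cases it may hold less often.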